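In `O=[C:4]=[CH2:3].CC(C)[C:9](C)=[C:5]=O>>CC(C)[C@:9]1(C)[C:4](=O)[CH2:3][C:5]1=O`, a methyl group and an isopropyl group sit on C9, two hydrogen atoms sit on C3, and one oxygen atom sits on each of C4 and C5. C3 and C4 make up the carbon pair of the unsubstituted partner, where C3 is a methylene end doubly bonded to the carbonyl carbon C4. C9 and C5 make up the carbon pair of the substituted partner, where C9 bears no hydrogen and is doubly bonded to the carbonyl carbon C5. Next to C9 stands the branching carbon of the isopropyl group, which carries one hydrogen atom and two methyl groups. The step drawn here, read from left to right, is a [2+2] cycloaddition of two ketenes to a cyclobutane-1,3-dione.

Two new bonds join the partners. C3-C5 forms between the methylene end of the unsubstituted partner and the carbonyl carbon of the substituted one. C4-C9 forms between the carbonyl carbon of the unsubstituted partner and the disubstituted end of the substituted one. Each partner thus offers one end carbon and one carbonyl carbon to the new bonds. In the same step, C3-C4 drops to a single bond, and C9-C5 drops to a single bond. No bond is drawn as breaking: both of these links remain in the product as ring bonds. C4 and C5 each keep their oxygen atom as a ketone carbonyl group. The product holds a ring of four carbon atoms, in the order C3, C4, C9, C5. Each of the two carbonyl carbons is bonded to C3 and to C9. C3 remains a methylene group between the two carbonyl carbons. C9 now has four carbon neighbours: the methyl carbon, the branching carbon of the isopropyl group, C4 and C5. No bond to hydrogen changes in the step, and both substituents of the product stand on the same ring carbon, C9.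

At B3LYP-D3(BJ)/def2-SVP in the gas phase: electronic energies, counted from the complex of the two partners; a bond's progress is the share made of its change in Wiberg bond order between the path's two ends. 24.3 kcal/mol is the barrier, -24.0 kcal/mol the reaction energy. At the saddle point C3-C5 measures 1.67 Å (bond order 0.71) and C4-C9 measures 2.73 Å (bond order 0.15). The 68 steps of its class, computed alike, have a median of 39% for how far the two forming bonds have come at the saddle point, and eight of ten lie between 29% and 47%; here it is 45% on the mean: this step lies inside that span. Halved at the median of their reaction energies, -27.8 kcal/mol, these steps show a median of 33% at the saddle points of the more downhill half and of 43% in the other half: in this class the bonds have come less far at the saddle points of the more downhill steps; this step is of the less downhill half. Three classes, computed alike and ordered by their median reaction energies, each with that median and, behind it, the median of how far the bonds have come at its saddle points: a 1,3-dipolar cycloaddition of a nitrile oxide to an alkyne, 118 steps: -76.2 kcal/mol, 18%; this step's class, 68 steps: -27.8 kcal/mol, 39%; a Nazarov cyclisation, 34 steps: -2.8 kcal/mol, 45%. Over the steps of this step's class the bond in C3-C5's place is the further along at the saddle point in 99 of every 100, the one in C4-C9's place in 1; in 0 the two are level or no call can be made; in this step C3-C5 is the further along.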